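One molecule, `CC/[CH:2]=[CH:3]/[CH:7]=[O:5]`, carries an ethyl group on C2, and its chain runs from C2 through C3 and C7 to the oxygen O5. The other, `CO/[CH:9]=[CH:1]\C`, carries a methoxy group on C9 and a methyl group on C1, and these two carbons are joined by a double bond. The step as drawn is `CC/[CH:2]=[CH:3]/[CH:7]=[O:5].CO/[CH:9]=[CH:1]\C>>CC[C@@H:2]1[CH:3]=[CH:7][O:5][C@H:9](OC)[C@@H:1]1C`.

As drawn, from left to right, this step is a hetero-Diels-Alder reaction of a heterodiene with an alkene.

Two bonds form, C2-C1 and O5-C9. The carbon with the ethyl group thus becomes bonded to the carbon with the methyl group, and the oxygen at the other end of the chain becomes bonded to the carbon with the methoxy group. A ring of six atoms closes in `CC[C@@H:2]1[CH:3]=[CH:7][O:5][C@H:9](OC)[C@@H:1]1C`, made up of C2, C3, C7, O5, C9 and C1. In the drawing, C2-C3 drops to a single bond, C7-O5 drops to a single bond, C1-C9 drops to a single bond, and C3-C7 rises to a double bond. C9 ends up carrying two oxygens, the ring oxygen O5 and that of the methoxy group.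

At the transition state the reacting atoms form a ring of six atoms, and the arrangement is endo, with the methyl group as reference group. The discussion here concerns that one arrangement.

For this path, the level is B3LYP-D3(BJ)/def2-SVP in the gas phase, the energies are given in electronic energy and a barrier is counted from the complex of the two partners, unless something else is named. In addition, charges are IAO charges and bond orders are Wiberg bond orders in the IAO basis.

The distances to follow are those between C2 and C1 and between O5 and C9, the atom pairs of the two new bonds. The point at 25% of the stretch of the path in which the bonds change has an electronic energy at B3LYP-D3(BJ)/def2-SVP in the gas phase of 14.0 kcal/mol above the complex of the two partners, with 2.26 Å for C2-C1 (bond order 0.23), 2.50 Å for O5-C9 (0.08).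

How high does the path reach? The calculation finds a barrier that comes to 18.3 kcal/mol in electronic energy above the complex of the two partners at B3LYP-D3(BJ)/def2-SVP in the gas phase. Beside that value stands a barrier that comes to 22.4 kcal/mol in electronic energy above the complex of the two partners at ωB97M-V/def2-TZVP//B3LYP-D3(BJ)/def2-SVP in the gas phase.

Where on the path does the transition state lie? 43% of the stretch of the path in which the bonds change lies before the transition state. And how far have the bond changes come there? Judged by how far the bond changes have come at the transition state, 37% on average (under 40% early, over 60% late), the transition state is early; the per cent of the stretch says where it lies on the way, which is another measure.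

Which of the two new bonds has come further at that saddle point? At the transition state, C2-C1 is further along than O5-C9.

Do C2-C1 and O5-C9 change together or one after the other? Along the path O5-C9 lags behind C2-C1. Expressed along the stretch, C2-C1 is half changed at 42% of the stretch of the path in which the bonds change, and O5-C9 is half changed at 68% of that stretch. The path has a single stage.

How do C2-C1 and O5-C9 stand on the far side of the transition state? The point at 99% of the stretch of the path in which the bonds change has an electronic energy at B3LYP-D3(BJ)/def2-SVP in the gas phase of 11.2 kcal/mol below the complex of the two partners, with 1.56 Å for C2-C1 (bond order 0.96), 1.59 Å for O5-C9 (0.81). From the point at 99% of that stretch the energy has 13.0 kcal/mol yet to fall to the minimum at the product end of the path. The step has a -24.2 kcal/mol reaction energy in electronic energy between the minima at the two ends of the path at B3LYP-D3(BJ)/def2-SVP in the gas phase.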